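What happens to this ring in the step below, and how high is its barrier?

Let us read the drawing slowly: `CC(=O)N(C)[C:3]1=[CH:1][CH2:8][CH:6]=[CH:7][CH2:9]1>>CC(=O)N(C)[c:3]1[cH:1][cH:8][cH:6][cH:7][cH:9]1.[H][H]`. Take the substituent on the left of the structure. C3 carries a nitrogen, and that nitrogen also bears a methyl group and an acetyl group. It is the one substituent on the ring.

The ring has six members and, on the left of the arrow, two carbon-carbon double bonds. One double bond joins C3 to C1, which puts the nitrogen on a doubly bonded ring carbon. The other joins C6 to C7, and neither of those two carbons carries a substituent. Next to C3 on its other side lies C9, a methylene carbon, and next to C1 lies C8, the second methylene carbon. C8 and C9 stand opposite one another: the way round the ring from C8 to C9 runs through C1 and C3 on one side and through C6 and C7 on the other.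

Now look to the right of the arrow. There stand the product ring, with the same nitrogen group on C3, and a hydrogen molecule. H8-C8 breaks, C9-H9 breaks, and H8-H9 forms: two bonds break and one new bond forms. H8 and H9 start on different carbons, C8 and C9, and these two carbons have no ring neighbour in common. C1, C6 and C7 keep one hydrogen each, C8 and C9 go from two hydrogens to one, and C3 has none on either side of the arrow. The ring bonds change as well: the four single bonds at the two methylene carbons gain double-bond character in the product ring, and the two drawn double bonds become ring bonds of that ring. The nitrogen group stands unchanged on both sides.

The question left is the height of the barrier.

No structure was relaxed in a solvent: each number there rests on single points at the gas-phase geometries and is set against the gas phase; energies are electronic, at B3LYP-D3(BJ)/def2-SVP, the barrier counted from the minimum at the reactant end of the path; 0.5 kcal/mol or less counts as about the same.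

For this step the calculation gives a barrier of 46.6 kcal/mol in the gas phase.

For acetonitrile, the conductor-like model raises the barrier by 0.1 kcal/mol; SMD raises it by 0.1 kcal/mol: both count as about the same as in the gas phase.

For toluene, the conductor-like model raises the barrier by 0.1 kcal/mol; SMD raises it by 0.3 kcal/mol: both count as about the same as in the gas phase.

Acetonitrile and toluene leave the barrier about where the other does, 0.0 kcal/mol apart, both in the conductor-like model.

Charges are IAO charges.

The named atoms are the six ring carbons C3, C1, C8, C6, C7 and C9 and the two hydrogens H8 and H9: H8-C8 and C9-H9 break, H8-H9 forms, C8-C1, C8-C6, C3-C9 and C9-C7 gain double-bond character, and C1-C3 and C7-C6, the double bonds as drawn, turn into ring bonds of the product ring.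

Signs aside, the named atoms bear 0.36 e less charge at the transition state than at the reactant end of the path.

In every 100 steps computed alike whose named atoms bear over 0.10 e less charge, signs aside, at the transition state, acetonitrile in the conductor-like model lowers the barrier in 31, raises it in 34 and leaves it about the same in 35: this step belongs to the 35 with about the same barrier; in SMD acetonitrile leaves this step's barrier about the same.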